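`C/[C:9](N)=[C:7](\C)C[C:8](N)=[O:6]`

An amino group sits on C9 and another on C8 in the step `C/[C:9](N)=[C:7](\C)C[C:8](N)=[O:6]>>C[C:9]1(N)[O:6][C:8]2(N)C[C:7]21C`. A class here gathers steps in which the same bonds change; in this step a carbon-carbon bond forms, a carbon-oxygen bond forms, a carbon-carbon double bond becomes a single bond and a carbon-oxygen double bond becomes a single bond; its fellow members are steps that start from one molecule, from a public data set, recomputed here. Membership goes by the changing bonds and by which of them share an atom, not by what else the molecule bears; the largest member has 9 non-hydrogen atoms.

What is the reactant? It is one open chain, a primary amide at one end, with C8 as the carbonyl carbon and O6 as its double-bonded oxygen. A methylene group links C8 to C7. C7 is one end of a carbon-carbon double bond and bears a methyl group. C9, the other end of that double bond, bears a methyl group beside its amino group. The nitrogen on C9 makes that part of the chain an enamine.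

Which bonds change? C8-C7 forms and C9-O6 forms, two new bonds. C9-C7 drops to a single bond, and C8-O6 drops to a single bond.

What is new in the product? It is a bicyclic molecule. The C8-C7 bond is shared by a three-membered ring, closed through the methylene group, and a four-membered ring of C7, C8, O6 and C9. O6 is now a ring oxygen bridging C8 and C9, each of which carries an amino group and O6 on the same carbon. C7 bears its methyl group, the methylene group, C8 and C9.

The geometries come from B3LYP-D3(BJ)/def2-SVP; the barriers, electronic energies in the gas phase, count from the minimum at the reactant end of the path.

At B3LYP-D3(BJ)/def2-SVP this step's barrier is 67.7 kcal/mol, at ωB97M-V/def2-TZVP 65.7 kcal/mol: a move by -2.0 kcal/mol. The class's own record, 118 steps computed alike: a median move of -2.7 kcal/mol, eight of ten from -4.7 kcal/mol to -1.2 kcal/mol: this step lies inside that span. The rule to carry over to a next step of this class computed alike: barrier at B3LYP-D3(BJ)/def2-SVP plus the class's median gives the barrier at ωB97M-V/def2-TZVP, within 2.0 kcal/mol for eight of ten or more of the steps counted. This step's own two misses: 2.0 kcal/mol with nothing added, 0.7 kcal/mol with the median added (65.0 kcal/mol against 65.7 kcal/mol); the second is within the allowance. This step is itself among the 118 steps counted.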